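`O=C(O)C[C@H]1CC[C@H](c2cc[c:4]([C:7]([NH:2][c:3]3nc(Cc4ccccc4)o[n:1]3)=[O:6])[cH:5]c2)CC1`

The carbon-nitrogen link C7-N2 is the part that moves in this molecule: `O=C(O)C[C@H]1CC[C@H](c2cc[c:4]([C:7]([NH:2][c:3]3nc(Cc4ccccc4)o[n:1]3)=[O:6])[cH:5]c2)CC1`. What happens here is a rotation about the bond from carbon to nitrogen of an N-aryl amide. The carbonyl carbon C7 carries the oxygen O6 and is bonded to C4 of a benzene ring, in which C5 is a neighbour of C4. On the other side of the moving bond, N2 carries the hydrogen H2 and C3, a carbon of a five-membered oxadiazole ring. That ring holds N1 beside C3, and farther round it bears a benzyl group. Opposite C4, the benzene ring bears a cyclohexane ring, which in turn carries an acetic acid arm, remote from the moving bond. The origin of both geometries and energies is OrbMol v2, a neural network potential. The drawing leaves several matters open. Which group lies on the side of O6 at each end? How far does C7-N2 stretch on the way over? Does N2 stay flat or fold as the turn proceeds? Does the benzene ring keep its place against the carbonyl group, and does the oxadiazole ring keep its place against the amide plane? How much energy does the crossing cost, and do the two ends lie level? The account begins with the atoms around the turning bond. The side of O6 is held by C3 at the start and by H2 at the end. At the saddle point the torsion O6-C7-N2-H2 comes to 72°; it is about 170° at the start and about 5° at the end. At the start the dihedral angle O6-C7-N2-C3 is about 0°, at the saddle point -59°, at the end about -150°. At the transition state C3 and H2 straddle the carbonyl plane and lean toward O6. C7-N2 passes from 1.39 Å through 1.46 Å at the transition state to 1.40 Å. At the start the angle sum at N2 is 360°, at the transition state about 340°, at the end 356°. OrbMol v2 mimics ωB97M-V/def2-TZVPD. Attention now passes to the two ring links, C4-C7 on the benzene side and N2-C3 on the oxadiazole side. A turn about C4-C7 comes with the motion. The tilt about C4-C7, counted from flat, moves from about 25° through about 5° at the transition state to about 35°. At the start the departure from flat about N2-C3 is about 5°, at the transition state about 35°, at the end about 0°. The energies come last. Gas-phase electronic energy is meant, measured from the starting minimum, unless said otherwise. The path runs over a saddle point 9.6 kcal/mol above the start in electronic energy, and the step carries a free energy barrier of 9.6 kcal/mol at 298 K and one atmosphere (low modes after Grimme). The path was followed from a single starting conformer. End minus start comes to 0.7 kcal/mol in electronic energy, and the two count as level. The free energy of the step at 298 K comes to 0.9 kcal/mol. Only one of the two ways over the top was calculated.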